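`CC(=O)[C@@:1]12[CH:10]=[CH:9][C@@H:2]([CH2:5][CH2:8]1)[C:4](C#N)=[C:7]2C#N`

The acetyl group sits on the bridgehead C1, and C7 right next to it carries a cyano group. The other cyano group sits on C4, the partner of C7 in the double bond C4-C7, and C4 is joined to the second bridgehead, C2, which carries only a hydrogen. An unsubstituted two-carbon bridge, C5-C8, links C1 and C2. The step as drawn is `CC(=O)[C@@:1]12[CH:10]=[CH:9][C@@H:2]([CH2:5][CH2:8]1)[C:4](C#N)=[C:7]2C#N>>CC(=O)[c:1]1[cH:10][cH:9][cH:2][c:4](C#N)[c:7]1C#N.[CH2:5]=[CH2:8]`. As drawn, from left to right, this step is a retro-Diels-Alder loss of an alkene from a bicyclooctadiene to an arene. Two bonds break, C1-C8 and C2-C5, and C5-C8 rises to a double bond as ethylene leaves. The six carbons C1, C10, C9, C2, C4 and C7 end up in a benzene ring that keeps the acetyl group and both cyano groups.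

The forecaster reasoned that forming this ring would pay for the step. It expected the acetyl group to gain conjugation with the ring. The forecaster concluded that the step would release energy overall. For the climb, the forecaster pictured both bridge bonds stretched at the saddle point, with the new ring only partly felt there. It reasoned that the acetyl and cyano groups should ease the climb a bit by steadying the forming six-carbon fragment.

Now for the height of the climb. Barriers are counted from the reactant at its lowest located minimum; unless something else is named they are given in electronic energy, in the gas phase, at ωB97M-V/def2-TZVP//B3LYP-D3(BJ)/def2-SVP. The calculation arrives at a barrier in electronic energy above the reactant at its lowest located minimum at ωB97M-V/def2-TZVP//B3LYP-D3(BJ)/def2-SVP in the gas phase that comes to 35.1 kcal/mol. On this height, the blind forecast of 34.0 kcal/mol for the barrier in electronic energy above the reactant at its lowest located minimum at ωB97M-V/def2-TZVP//B3LYP-D3(BJ)/def2-SVP in the gas phase lies 1.1 kcal/mol under the calculated value and counts as a hit.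

That is the bare electronic figure, and other kinds of energy can be quoted for the same saddle point. Next comes a barrier in electronic energy with zero-point energy above the reactant at its lowest located minimum at ωB97M-V/def2-TZVP//B3LYP-D3(BJ)/def2-SVP in the gas phase that comes to 32.6 kcal/mol. Enthalpy appears as a barrier in enthalpy above the reactant at its lowest located minimum at ωB97M-V/def2-TZVP//B3LYP-D3(BJ)/def2-SVP in the gas phase that comes to 32.9 kcal/mol. Free energy appears as a barrier in free energy (harmonic, 1 atm) above the reactant at its lowest located minimum at ωB97M-V/def2-TZVP//B3LYP-D3(BJ)/def2-SVP in the gas phase that comes to 32.4 kcal/mol. Going from electronic energy to free energy (harmonic, 1 atm) at B3LYP-D3(BJ)/def2-SVP in the gas phase lowers the barrier, counted from the reactant at its lowest located minimum, by 2.7 kcal/mol. With the low modes handled after Grimme, the calculation shows a barrier in free energy (low modes after Grimme, 1 atm) above the reactant at its lowest located minimum at ωB97M-V/def2-TZVP//B3LYP-D3(BJ)/def2-SVP in the gas phase that comes to 32.4 kcal/mol.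

The standard state of a free energy says at which pressure or concentration each species is counted, and a dissolved species is counted at a fixed concentration. On the molar standard state, the harmonic treatment shows a barrier in free energy (harmonic, 1 M) above the reactant at its lowest located minimum at ωB97M-V/def2-TZVP//B3LYP-D3(BJ)/def2-SVP in the gas phase that comes to 32.4 kcal/mol. The Grimme treatment shows a barrier in free energy (low modes after Grimme, 1 M) above the reactant at its lowest located minimum at ωB97M-V/def2-TZVP//B3LYP-D3(BJ)/def2-SVP in the gas phase that comes to 32.4 kcal/mol.

The count can also start at the minimum at the reactant end of the path. Counted that way, the step has a barrier in electronic energy above the minimum at the reactant end of the path at ωB97M-V/def2-TZVP//B3LYP-D3(BJ)/def2-SVP in the gas phase that comes to 34.8 kcal/mol.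

Now to where the step leads. The two path ends show a reaction energy of 1.3 kcal/mol in electronic energy between the minima at the two ends of the path at ωB97M-V/def2-TZVP//B3LYP-D3(BJ)/def2-SVP in the gas phase. The same two ends show a reaction energy of -3.6 kcal/mol in electronic energy between the minima at the two ends of the path at B3LYP-D3(BJ)/def2-SVP in the gas phase. The separated molecules show a reaction energy of 5.4 kcal/mol in electronic energy between the separate, relaxed molecules of the two sides at ωB97M-V/def2-TZVP//B3LYP-D3(BJ)/def2-SVP in the gas phase. The blind forecast of -15.0 kcal/mol for the reaction energy in electronic energy between the separate, relaxed molecules of the two sides at ωB97M-V/def2-TZVP//B3LYP-D3(BJ)/def2-SVP in the gas phase lies 20.4 kcal/mol under the calculated value.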